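Structures first: `c1ccc(O/[C:8](=[CH:4]/[CH:9]=[CH2:3])[CH:5]=[CH2:1])cc1>>c1ccc(O[C:8]2=[CH:5][CH2:1][CH2:3][CH:9]=[CH:4]2)cc1`. C8 carries the phenoxy group through its oxygen. C8 also bears C5, which is double-bonded to the methylene end C1. C8 is double-bonded to C4, C4 is joined to C9, and C9 is double-bonded to C3, the other methylene end. I commit to the bookkeeping now. C3-C1 forms. C3-C9, C4-C8 and C5-C1 each drop to a single bond. C9-C4 and C8-C5 each rise to a double bond. The product as drawn has a six-membered carbon ring, and the phenoxy group stays on it.

The step drawn here, read from left to right, is a 6 pi electrocyclic ring closure.

How hard should this be? The forecaster reasoned that both single bonds of the chain must turn s-cis for closure, and that the lowest reactant minimum should be a more extended shape. It reasoned that the folding should be part of the barrier. The oxygen on C8 was expected to ease closure slightly. The forecaster expected a barrier close to that of the parent closure without the phenoxy group, pushed a bit above it by the folding. The forecaster reasoned that trading a carbon-carbon pi bond for a new sigma bond should be strongly favourable, and that the conjugated diene kept in the product should leave the net change well downhill.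

Now I need energies, so I fix the terms. Unless the sentence names something else, read every energy as electronic energy at ωB97M-V/def2-TZVP on geometries from B3LYP-D3(BJ)/def2-SVP in the gas phase and every barrier as measured from the reactant at its lowest located minimum.

The calculation gives a 30.2 kcal/mol barrier in electronic energy above the reactant at its lowest located minimum at ωB97M-V/def2-TZVP//B3LYP-D3(BJ)/def2-SVP in the gas phase. The blind forecast of 31.0 kcal/mol for the barrier in electronic energy above the reactant at its lowest located minimum at ωB97M-V/def2-TZVP//B3LYP-D3(BJ)/def2-SVP in the gas phase turned out 0.8 kcal/mol too high, which counts as a hit.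

That is one number for this saddle point, and I want the others beside it. On the geometries optimised at B3LYP-D3(BJ)/def2-SVP, the saddle point's and those of the minima on both sides, the barrier in electronic energy above the reactant at its lowest located minimum in the gas phase comes to 27.9 kcal/mol at B3LYP-D3(BJ)/def2-SVP, 28.8 kcal/mol at B3LYP-D3(BJ)/def2-TZVP, 26.5 kcal/mol at PBE0-D3(BJ)/def2-SVP, 29.3 kcal/mol at ωB97X-D/def2-SVP and 30.2 kcal/mol at ωB97M-V/def2-TZVP.

I hold each against the level of the geometry. From B3LYP-D3(BJ)/def2-SVP to B3LYP-D3(BJ)/def2-TZVP//B3LYP-D3(BJ)/def2-SVP the barrier, counted from the reactant at its lowest located minimum, moves by 0.9 kcal/mol: the two values count as about the same; both barriers are in electronic energy in the gas phase. Next, from B3LYP-D3(BJ)/def2-SVP to PBE0-D3(BJ)/def2-SVP//B3LYP-D3(BJ)/def2-SVP the barrier, counted from the reactant at its lowest located minimum, falls by 1.4 kcal/mol; both barriers are in electronic energy in the gas phase. And from B3LYP-D3(BJ)/def2-SVP to ωB97X-D/def2-SVP//B3LYP-D3(BJ)/def2-SVP the barrier, counted from the reactant at its lowest located minimum, rises by 1.4 kcal/mol; both barriers are in electronic energy in the gas phase.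

One thing is left to vary. At B3LYP-D3(BJ)/def2-SVP, in electronic energy, a conductor-like polarizable continuum model of acetonitrile in place of the gas phase moves the barrier, counted from the reactant at its lowest located minimum, by 0.1 kcal/mol: the two values count as about the same, and at B3LYP-D3(BJ)/def2-SVP, in electronic energy, the SMD (solvation model based on density) continuum model of acetonitrile in place of the gas phase moves the barrier, counted from the reactant at its lowest located minimum, by 0.7 kcal/mol: the two values count as about the same.

Then comes the second pair. At B3LYP-D3(BJ)/def2-SVP, in electronic energy, a conductor-like polarizable continuum model of toluene in place of the gas phase moves the barrier, counted from the reactant at its lowest located minimum, by 0.1 kcal/mol: the two values count as about the same, and at B3LYP-D3(BJ)/def2-SVP, in electronic energy, the SMD (solvation model based on density) continuum model of toluene in place of the gas phase moves the barrier, counted from the reactant at its lowest located minimum, by 0.7 kcal/mol: the two values count as about the same.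

Where does the step lead? The path ends with a -26.4 kcal/mol reaction energy in electronic energy between the minima at the two ends of the path at ωB97M-V/def2-TZVP//B3LYP-D3(BJ)/def2-SVP in the gas phase. The geometry's own level has a -24.8 kcal/mol reaction energy in electronic energy between the minima at the two ends of the path at B3LYP-D3(BJ)/def2-SVP in the gas phase. I also find a -19.7 kcal/mol reaction energy in electronic energy between the reactant and the product, each at its lowest located minimum at ωB97M-V/def2-TZVP//B3LYP-D3(BJ)/def2-SVP in the gas phase. The blind forecast of -16.0 kcal/mol for the reaction energy in electronic energy between the reactant and the product, each at its lowest located minimum at ωB97M-V/def2-TZVP//B3LYP-D3(BJ)/def2-SVP in the gas phase turned out 3.7 kcal/mol too high.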